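Look at the groups on the ring before you think about any bond: `CO[C:4]1=[CH:3][C:9](=O)[C@@H:7]1C1OCCO1>>CO/[C:4]([CH:3]=[C:9]=O)=[CH:7]\C1OCCO1`. Start at C4. It carries the methoxy group through that group's oxygen, and it is joined to C3 by the double bond of the ring. C3 carries one hydrogen and nothing else outside the ring. Next to it stands C9, the carbonyl carbon, with its oxygen doubly bonded and a single bond to each of its ring neighbours, C3 and C7. And C7? It carries one hydrogen and the dioxolane ring, attached through the carbon between that ring's two oxygens, and it is drawn as a stereocentre. So the reactant is a cyclobutenone: four carbons in the ring, with the methoxy group and the dioxolane ring on the neighbouring ring atoms C4 and C7.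

What happens to this ring? Compare the two sides atom by atom. Both hold the same atoms, so this is an isomerisation, and no partner enters. C9-C7 breaks, and the ring is open. C9 keeps its oxygen, and C9-C3 rises to a double bond, which gives a ketene end: carbon, carbon and oxygen in a row. C3-C4 drops to a single bond. C4-C7 rises to a double bond, and C7 is a stereocentre no longer. What becomes of the two groups? The methoxy group stays on C4 and the dioxolane ring stays on C7, and as drawn they stand on the same side of the C4-C7 double bond.

How high is the saddle point between these two structures?

No structure was relaxed in a solvent: each number there rests on single points at the gas-phase geometries and is set against the gas phase; energies are electronic, at B3LYP-D3(BJ)/def2-SVP, the barrier counted from the minimum at the reactant end of the path; 0.5 kcal/mol or less counts as about the same. For this ring opening, the calculation finds a barrier of 24.7 kcal/mol in the gas phase. For acetonitrile, the conductor-like model raises the barrier by 1.8 kcal/mol; SMD raises it by 2.2 kcal/mol. For toluene, the conductor-like model raises the barrier by 1.0 kcal/mol; SMD raises it by 1.5 kcal/mol. Of the two solvents in the conductor-like model, acetonitrile gives the higher barrier, by 0.8 kcal/mol. Charges are IAO charges. The labelled atoms are C3, C4, C7 and C9, the ring carbons of the reactant as drawn: at them C9-C7 breaks, C9-C3 and C4-C7 rise to double bonds, and C3-C4 drops to a single bond. The labelled atoms bear 0.20 e more charge, whatever its sign, at the transition state than at the reactant end of the path. In every 100 steps computed alike whose labelled atoms bear over 0.10 e more charge, signs aside, at the transition state, acetonitrile in the conductor-like model lowers the barrier in 64, raises it in 16 and leaves it about the same in 20: this step belongs to the 16 with the higher barrier; in SMD acetonitrile raises this step's barrier.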